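Start from the drawing: `Clc1ccc([C:9]#[N+:8][CH-:1][C:2](C2CC2)=[O:7])cc1>>Clc1ccc(-[c:9]2[o:7][c:2](C3CC3)[cH:1][n:8]2)cc1`. What sits on the atoms that matter? C9 carries the chlorophenyl ring and is drawn triply bonded to N8, which bears a formal positive charge. C1 stands between N8 and C2, carries one hydrogen and bears a formal negative charge. C2 carries the cyclopropyl group and is double-bonded to O7.

The step drawn here, read from left to right, is a ring closure of a C-acyl nitrile ylide to an oxazole.

What has to change? C9-O7 forms, and no bond is drawn as breaking. C2-O7 drops to a single bond, and C1-C2 rises to a double bond. C9-N8 is drawn as a triple bond on the left and as a double bond inside the ring on the right. The product carries a five-membered ring holding one oxygen and one nitrogen.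

The drawing leaves the real questions open. How close do the two atoms of the new bond stand at the saddle point, and how much of that bond exists there? Have the other bonds around the ring moved yet? Has charge shifted on the two atoms that must join?

Distance is the plainest thing to check. The optimised saddle point has C9-O7 at 2.51 Å at the transition state, against C9-O7 at 1.37 Å at the product end of the path.

A distance alone leaves the bonding open, and a second measure is needed. For that measure, the charges are IAO charges and the bond orders are of Wiberg's kind, in the IAO basis, at B3LYP-D3(BJ)/def2-SVP. The calculation has C9-O7 with a bond order of 0.16 at the transition state, and C9-O7 has covered 9% of the way to its product bond order. And the bonds that change around the ring? The same structure carries C1-C2 with a bond order of 1.22, C9-N8 with a bond order of 2.21 and C2-O7 with a bond order of 1.58.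

What of the charges on the joining atoms? The oxygen shows a charge of -0.52 e on O7 at the reactant end of the path beside a charge of -0.51 e on O7 at the transition state. The carbon shows a charge of 0.17 e on C9 at the reactant end of the path beside a charge of 0.21 e on C9 at the transition state.

Where on the path does that place the saddle point? This is an early transition state.

How high is the climb to it? Unless something else is named, barriers are counted from the minimum at the reactant end of the path and given in electronic energy, in the gas phase, at PBE0-D3(BJ)/def2-SVP//B3LYP-D3(BJ)/def2-SVP. The calculation gives a 1.2 kcal/mol barrier in electronic energy above the minimum at the reactant end of the path at PBE0-D3(BJ)/def2-SVP//B3LYP-D3(BJ)/def2-SVP in the gas phase.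

And where does the step end? It ends with a reaction energy of -44.2 kcal/mol in electronic energy between the minima at the two ends of the path at PBE0-D3(BJ)/def2-SVP//B3LYP-D3(BJ)/def2-SVP in the gas phase.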